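Faced with `[CH:7]#[C:9]CCCn1c2c(c(N)ncn2)nc1Sc1cc(OC)ccc1.c1cc(OC)ccc1[N:2]=[N+:1]=[N-:4]>>COc1ccc(cc1)-[n:2]1[n:1][n:4][cH:7][c:9]1CCCn1c2c(nc1Sc1cccc(OC)c1)c(ncn2)N`, the forecaster thought of two linear partners that would have to bend. Read left to right, the step is a cycloaddition of an azide to a terminal alkyne that gives the 1,5-triazole. The forecaster was shown the drawings, the changing bonds, the method and the questions, and no number. In the drawing, C7 carries the alkyne hydrogen and C9 carries the chain that runs to a ring nitrogen of the substrate. N2 bears the anisyl ring and N4 is the terminal nitrogen of the azide. C7-N4 forms and C9-N2 forms, and in the product N2 and C9 are neighbours in the new ring.

The forecaster judged that an unactivated alkyne would offer little polar help. The para-methoxy group was thought to enrich the azide only slightly, and it would leave the cost of bending the two partners unchanged. Bending was expected to be the main part of the barrier. The forecaster also pictured the anisyl azide lying against the purine-like ring and the thioaryl ring of the substrate. Such contacts might be partly lost once the azide lined up with the alkyne at the end of a flexible tether, and that loss should add to the apparent barrier. A small further penalty was expected from the aryl group and the alkyl chain coming close together in this orientation. The forecaster inferred a single value for the barrier from these costs.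

For the geometry of the transition state, the forecaster judged N4 to be unhindered and to carry the largest orbital coefficient, which is true of the azide's LUMO but wrong for its HOMO, where N2 has the larger one. The forecaster expected N4 to draw close to the unhindered C7 and so give the tighter of the two new bonds. N2 was mistakenly thought to be less nucleophilic, though the substituted nitrogen is an azide's nucleophilic end, and the forecaster expected the aryl group and the chain on C9 to keep C9-N2 the longer bond.

The neural network potential OrbMol v2 produced structures and energies. The potential mimics ωB97M-V with def2-TZVPD. A small network taught on like steps at the potential's target DFT level corrected both geometries and energies. For the energies, gas-phase electronic energy is meant, counted from the partners' complex. The computation finds a 24.5 kcal/mol barrier for this step; the blind forecast of 25.0 kcal/mol for the barrier lay 0.5 kcal/mol too high. The step as a whole has an energy change of -67.1 kcal/mol between the path's two minima. In the new ring, the computation yields C7-N4 measuring 1.36 Å at the path's end and C9-N2 at 1.36 Å in the path's last minimum. A single arrangement and conformer of the partners was followed, and a lower one is not ruled out.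

GFN2-xTB gave the Wiberg bond orders and the charges. Among the bonds of the azide and alkyne units, the computed structure has a C7-C9 bond order of 2.59 in the transition structure, an N2-N1 bond order of 1.45 and an N1-N4 bond order of 2.05. The new bonds show a C7-N4 bond order of 0.29 and a C9-N2 bond order of 0.22. In distance, the optimised structure shows C7-N4 measuring 2.11 Å in the transition state. The guess of 1.97 Å for C7-N4 came out 0.14 Å too short. For the bond at the chain-bearing carbon, the same structure has C9-N2 of length 2.18 Å at the transition state, and the forecast of 2.27 Å for C9-N2 was 0.09 Å too long.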